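`N#C[C:5](C#N)=[CH:2][CH2:6][N:1]=[N+:3]=[N-:8]`

Study notes, azide with two cyano groups. Reading the drawing: the three-carbon chain C5, C2, C6 carries two cyano groups on C5 and an azide chain of N1, N3 and N8 on C6, in `N#C[C:5](C#N)=[CH:2][CH2:6][N:1]=[N+:3]=[N-:8]>>N#C[C:5](C#N)([CH:2]=[CH2:6])[N:8]=[N+:3]=[N-:1]`. As drawn, from left to right, this step is a [3,3]-sigmatropic shift of an allylic azide (Winstein rearrangement). On the left the molecule is an alkene with C5 double-bonded to C2. C2 carries one hydrogen and a single bond to C6, a methylene carbon. The azide is attached through N1, which is formally neutral; N3 has the formal plus charge and the terminal N8 the formal minus charge. On the right the molecule is again an azide, now attached to C5 through N8, which is formally neutral; N1 is the terminal atom with the formal minus charge. C5 there bears the two cyano groups, the azide and a vinyl group, whose inner carbon is C2 and whose methylene end is C6. New on the product side is the N8-C5 bond. Gone is the N1-C6 bond. C6-C2 rises to a double bond and C2-C5 drops to a single bond. By reaction energy is meant the difference between the reactant and the product, each at its lowest located minimum; one set of geometries, optimised at B3LYP-D3(BJ)/def2-SVP, serves both levels; the comparison is of electronic energies in the gas phase. For this step the calculation gives a reaction energy of 12.3 kcal/mol at M06-2X/def2-TZVP and of 11.2 kcal/mol at ωB97M-V/def2-TZVP: the reaction energy shifts by -1.1 kcal/mol. Among the 108 steps counted for this class, the median shift is -0.7 kcal/mol and eight of ten fall between -1.0 kcal/mol and -0.1 kcal/mol; among those counted, this step lies under that span. As to a further step of the class, the estimate of the reaction energy at ωB97M-V/def2-TZVP is the value at M06-2X/def2-TZVP less 0.7 kcal/mol, allowing 0.6 kcal/mol, that span's farthest reach from its median; that margin is on the change of level alone. On this step: 12.3 kcal/mol less 0.7 kcal/mol gives 11.6 kcal/mol; at ωB97M-V/def2-TZVP the calculation gives 11.2 kcal/mol; the difference, 0.4 kcal/mol, is inside the margin; a step beyond the span's end nearer the median can still lie inside the margin, which is the span's longer side.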